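Student: In `FC(F)(F)[C:4]#[N+:2][S-:8].CC(=O)[C:1]#[CH:3]>>CC(=O)[c:1]1[c:4](C(F)(F)F)[n:2][s:8][cH:3]1`, where does the transition state lie, and how high is the barrier?

Tutor: Let us begin with the bonds that have to be made, C4-C1 and S8-C3. The drawing marks two that form and none that breaks. In `FC(F)(F)[C:4]#[N+:2][S-:8]`, C4 carries the trifluoromethyl group and is triple-bonded to N2, and N2 is bonded to S8. N2 has a formal positive charge and S8 a formal negative one. In `CC(=O)[C:1]#[CH:3]`, C1 and C3 are joined by a triple bond, C1 carries the acetyl group and C3 carries a hydrogen. The labels tell us which ends meet: C4 goes to the carbon with the acetyl group, and S8 goes to the carbon with the hydrogen. C4 stays bonded to N2, N2 to S8, and C1 to C3.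

The product `CC(=O)[c:1]1[cH:3][s:8][n:2][c:4]1C(F)(F)F` has a five-membered ring. It is drawn with no formal charges, with the acetyl group and the trifluoromethyl group on neighbouring ring carbons. Reading round that ring, one meets C1, C4, N2, S8 and C3.

As drawn, from left to right, this step is a 1,3-dipolar cycloaddition of a nitrile sulfide to an alkyne.

The drawings stop at connectivity, and energies and distances have to come from the calculation. Two conventions go with them. Throughout, unless something else is named, an energy here is an electronic energy at B3LYP-D3(BJ)/def2-SVP in the gas phase, and a barrier is counted from the complex of the two partners. In the same way, bond orders are Wiberg bond orders in the IAO basis.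

Where does the transition state lie? The transition state comes at 22% of the stretch of the path in which the bonds change, and judged by how far the bond changes have come, the transition state is early. Now look at C4 and C1, and at S8 and C3, in that structure: at 22% of the stretch of the path in which the bonds change the electronic energy at B3LYP-D3(BJ)/def2-SVP in the gas phase is 8.3 kcal/mol above the complex of the two partners, with C4-C1 at 2.37 Å (bond order 0.20), S8-C3 at 2.75 Å (0.22).

How high is that saddle point? The calculation gives an 8.3 kcal/mol barrier in electronic energy above the complex of the two partners at B3LYP-D3(BJ)/def2-SVP in the gas phase. Beside it stands a 10.2 kcal/mol barrier in electronic energy above the complex of the two partners at ωB97M-V/def2-TZVP//B3LYP-D3(BJ)/def2-SVP in the gas phase.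

The path runs in one stage.

And where do C4-C1 and S8-C3 stand at the next stop on the path? At 50% of the stretch of the path in which the bonds change the electronic energy at B3LYP-D3(BJ)/def2-SVP in the gas phase is 7.4 kcal/mol below the complex of the two partners, with C4-C1 at 1.91 Å (bond order 0.68), S8-C3 at 2.48 Å (0.63).

In the calculation, the point at 50% of that stretch is not the path's end: its energy stands 76.7 kcal/mol above the minimum at the product end of the path. This step has a -84.1 kcal/mol reaction energy in electronic energy between the minima at the two ends of the path at B3LYP-D3(BJ)/def2-SVP in the gas phase. This step's reaction energy is better taken from ωB97M-V/def2-TZVP, which on the same geometries gives -93.1 kcal/mol.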